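At the reactant end of the path, before any bond has started to change, there is one neutral ring molecule with a single carbon-carbon double bond in it, and the reaction as drawn is `CN1[CH2:3][C:6](c2cccc(F)c2)=[C:9](C)[CH2:1]1>>Cn1[cH:3][c:6](-c2cccc(F)c2)[c:9](C)[cH:1]1.[H][H]`.

The step drawn here, read from left to right, is a loss of dihydrogen from a five-membered ring (a 1,4-elimination across the ring).

What is the reactant? It is a dihydropyrrole: a five-membered ring of four carbons and one nitrogen. A methyl group sits on the nitrogen. The two ring carbons bound to the nitrogen are methylene carbons, and the two remaining ring carbons share the double bond.

Which atoms carry what? C3 is one methylene carbon, and H3 is one of its two hydrogens. C1 is the other methylene carbon, and H1 is one of its two hydrogens. Each of these two carbons is bonded to the ring nitrogen. C6 and C9 are the carbons of the double bond. C6 is bonded to C3 and carries a phenyl ring with a fluorine meta to the point of attachment. C9 is bonded to C1 and carries a methyl group. The two ends of the reacting unit are therefore unlike: C3 stands next to the carbon with the fluorophenyl group, and C1 stands next to the carbon with the methyl group.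

Which bonds break, and which form? Two bonds break: H3-C3 breaks, and C1-H1 breaks. One bond forms: H3-H1 joins the two departing hydrogens, and they leave as the molecule `[H][H]`.

What happens in the carbon framework? No bond between ring atoms is lost. C3-C6 rises to a double bond, C9-C1 rises to a double bond, and C6-C9 drops to a single bond. The bonds from the nitrogen to C3 and C1 are drawn single on both sides.

What stands at the product end? The ring is now `C[c:9]1[cH:1]n(C)[cH:3][c:6]1-c1cccc(F)c1`, a pyrrole. The methyl group is still on the nitrogen, the fluorophenyl group is still on C6, and the methyl group is still on C9. C3 and C1 keep one hydrogen each. No bond to the fluorine or to either methyl group changes anywhere in the drawing.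

How far a bond has come means the share that it has made of its change in Wiberg bond order between the path's two ends; energies are electronic, at B3LYP-D3(BJ)/def2-SVP, in the gas phase, counted from the minimum at the reactant end of the path.

The step has a barrier of 45.7 kcal/mol and a reaction energy of +4.4 kcal/mol.

The saddle point in numbers: H3-H1 1.11 Å (bond order 0.40), H3-C3 1.50 Å (bond order 0.48) and C1-H1 1.52 Å (bond order 0.47).

The 128 steps of its class, computed alike, have a median of 47% for how far the three forming and breaking bonds have come at the saddle point, and eight of ten lie between 45% and 55%; here it is 45% on the mean: this step lies at the lower edge of that span, within a point of its end.

Halved at the median of their reaction energies, +10.1 kcal/mol, these steps show a median of 45% at the saddle points of the less uphill half and of 48% in the other half: in this class the bonds have come less far at the saddle points of the less uphill steps; this step is of the less uphill half.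

Beside two other classes computed alike, from the most downhill on, each with its median reaction energy and the median of how far the bonds have come at its saddle points: an allylboration of an aldehyde, 67 steps: -36.4 kcal/mol, 38%; a 1,3-dipolar cycloaddition of a nitrone to an alkene, 415 steps: -20.9 kcal/mol, 39%; this step's class, 128 steps: +10.1 kcal/mol, 47%.

A next step of this step's class has 8 points to allow for around the class's median: eight of ten or more of its steps keep within that; less far the less uphill that next step is.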